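Notes on this one, as drawn: `c1coc([C@H:5]([CH:6]=[CH2:3])[S:2][C:1]#[N:7])n1>>c1coc(/[CH:5]=[CH:6]/[CH2:3][N:7]=[C:1]=[S:2])n1`. On the left, C5 is a stereocentre carrying one hydrogen and three other groups: an oxazole ring, joined through the ring carbon between its oxygen and nitrogen; the sulfur S2; and the vinyl carbon C6. C6 is doubly bonded to C3, a methylene end. S2 is bonded to C1, and C1 is triply bonded to the terminal nitrogen N7, which makes S2, C1 and N7 a thiocyanate group. The reactant is an allylic thiocyanate, with the oxazole and the sulfur on the same carbon. In the one step drawn, N7-C3 forms and S2-C5 breaks, and the six atoms N7, C1, S2, C5, C6 and C3 make up a ring at the transition state. In the allyl part, C6-C3 drops to a single bond and C5-C6 rises to a double bond. In the thiocyanate part, C1-S2 rises to a double bond and N7-C1 goes from triple to double. In the product, C3 bears the nitrogen of an isothiocyanate group, and C5 is an alkene carbon on the oxazole, with the new double bond drawn trans.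

Of this reaction's class 35 reactions are computed by us and summarised on a card (the numbers of one class's reactions, counted together); each is, as drawn, a [3,3]-sigmatropic rearrangement of an allylic cyanate or thiocyanate to an isocyanate or isothiocyanate; without exception they start from an allyl thiocyanate; for each the path counted is the one that forms the new stereogenic double bond in the (E) form. All energies here are electronic, at ωB97M-V/def2-TZVP//B3LYP-D3(BJ)/def2-SVP in the gas phase, and a barrier is measured from the minimum at the reactant end of the path. The card's barriers have a median of 22.8 kcal/mol; eight of ten lie between 22.5 kcal/mol and 25.4 kcal/mol. Estimating each member by the median of all the others gives a mean absolute error of 1.0 kcal/mol, and 74% of the members come out within two kcal/mol. The card's estimate for this reaction, made without it, comes to 22.8 kcal/mol. The barrier that the calculation finds for this reaction is 22.2 kcal/mol. Of the card's barriers eight in ten fill a range, and this one lies under its lower end. Estimate and calculation lie 0.6 kcal/mol apart, the estimate too high; on the mean the card errs by 1.0 kcal/mol, so this miss is the smaller. At the saddle point, for N7-C3 the card's middle eight tenths run from 2.16 Å to 2.25 Å, the card's estimate is 2.24 Å, the calculated length 2.27 Å; for S2-C5 the card's middle eight tenths run from 2.60 Å to 2.69 Å, the card's estimate is 2.65 Å, the calculated length 2.67 Å.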